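I start from the drawing: `COC(=O)[C:5](S(C)(=O)=O)=[N+:2]=[N-:3].c1coc([C:6]#[CH:9])c1>>COC(=O)[C@@:5]1(S(C)(=O)=O)[N:2]=[N:3][CH:9]=[C:6]1c1ccco1`. C5 carries an ester group and a methylsulfonyl group. It is bonded to N2, and N3 is the end of the diazo unit. C6 carries the furyl ring. C9 is the terminal alkyne carbon and bears one hydrogen. Two bonds form: C5-C6 and N3-C9. C5-N2 drops to a single bond, and C6-C9 drops from a triple to a double bond. The product holds a five-membered ring.

As drawn, from left to right, this step is a 1,3-dipolar cycloaddition of a diazo compound to an alkyne.

A blind forecast comes next. The forecaster reasoned that the ester and sulfonyl groups would lower the frontier orbitals of the diazo partner. It reasoned that this partner would accept electron density from the alkyne. The forecaster thought that the furyl ring would raise the filled orbital of the alkyne. It judged that this electronic match would be reasonable. The forecaster expected C9 to act as the nucleophilic end and attack N3. It expected uneven bond formation to lower the cost somewhat. The forecaster concluded that these points would give one estimate for the barrier. The forecaster reasoned that two pi bonds would become two sigma bonds in the product. It expected a strongly exothermic step. It expected some cost at the quaternary carbon C5. The forecaster assumed that ring formation and the new azo and alkene bonds would offset the lost diazo character.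

Now I need numbers. Before any energy I fix the terms: barriers are counted from the separated molecules; unless something else is named they are given in electronic energy, in the gas phase, at ωB97M-V/def2-TZVP//B3LYP-D3(BJ)/def2-SVP. The calculation gives a barrier in electronic energy above the separated molecules at ωB97M-V/def2-TZVP//B3LYP-D3(BJ)/def2-SVP in the gas phase that comes to 20.9 kcal/mol. The blind forecast of 15.0 kcal/mol for the barrier in electronic energy above the separated molecules at ωB97M-V/def2-TZVP//B3LYP-D3(BJ)/def2-SVP in the gas phase came out 5.9 kcal/mol too low.

Now the zero. A second count gives a barrier in electronic energy above the complex of the two partners at ωB97M-V/def2-TZVP//B3LYP-D3(BJ)/def2-SVP in the gas phase that comes to 28.3 kcal/mol. I check the spacing of the two zeros: counted from the complex of the two partners the barrier in electronic energy at B3LYP-D3(BJ)/def2-SVP in the gas phase is 10.7 kcal/mol higher than counted from the separated molecules. Keep basis-set superposition in mind: with a double-zeta basis, partners that sit close use each other's basis functions, so the complex and the saddle point both come out a few kcal/mol too low relative to the separated molecules.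

Next I keep the geometries and change the method. On the geometries optimised at B3LYP-D3(BJ)/def2-SVP, the saddle point's and those of the minima on both sides, the barrier in electronic energy above the separated molecules in the gas phase comes to 13.2 kcal/mol at B3LYP-D3(BJ)/def2-SVP, 24.1 kcal/mol at B3LYP/6-31G(d), 17.9 kcal/mol at M06-2X/6-31G(d) and 20.9 kcal/mol at ωB97M-V/def2-TZVP. I take one shift at a time. Set against B3LYP-D3(BJ)/def2-SVP, B3LYP/6-31G(d)//B3LYP-D3(BJ)/def2-SVP raises the barrier, counted from the separated molecules, by 11.0 kcal/mol, both in electronic energy in the gas phase. Next comes the other one: set against B3LYP-D3(BJ)/def2-SVP, M06-2X/6-31G(d)//B3LYP-D3(BJ)/def2-SVP raises the barrier, counted from the separated molecules, by 4.8 kcal/mol, both in electronic energy in the gas phase.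

Now I follow the step to its end. First I note a -42.8 kcal/mol reaction energy in electronic energy between the minima at the two ends of the path at B3LYP-D3(BJ)/def2-SVP in the gas phase. Then I have a -41.4 kcal/mol reaction energy in electronic energy between the minima at the two ends of the path at ωB97M-V/def2-TZVP//B3LYP-D3(BJ)/def2-SVP in the gas phase. Last I reach a -50.9 kcal/mol reaction energy in electronic energy between the separate, relaxed molecules of the two sides at ωB97M-V/def2-TZVP//B3LYP-D3(BJ)/def2-SVP in the gas phase. The blind forecast of -35.0 kcal/mol for the reaction energy in electronic energy between the separate, relaxed molecules of the two sides at ωB97M-V/def2-TZVP//B3LYP-D3(BJ)/def2-SVP in the gas phase came out 15.9 kcal/mol too high.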